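`C[C@H:5]1[CH:3]=[C:1](C=O)[O:2]1`

O2-C5, O2-C1, C1-C3 and C3-C5 are the bonds to make and break in `C[C@H:5]1[CH:3]=[C:1](C=O)[O:2]1>>C/[CH:5]=[CH:3]\[C:1](C=O)=[O:2]`. As drawn, from left to right, this step is a four-electron ring opening of a 2H-oxete. The reactant is a four-membered ring of O2, C1, C3 and C5, with a double bond between C1 and C3. C5 is a stereocentre and carries a methyl group and a hydrogen; C1 carries a formyl group, and C3 a hydrogen. O2-C5 breaks, and no new pair of atoms gets joined. C1-C3 drops to a single bond. C3-C5 rises to a double bond, and O2-C1 rises to a double bond. The product is an open chain with a ketone at C1 beside the aldehyde. Its carbon-carbon double bond is drawn cis, with the methyl group on C5 and the carbonyl carbon C1 on C3 on the same side. C5 is no stereocentre in the product. As its zero a barrier has the reactant at its lowest located minimum; nothing was optimised in a solvent model: the gas-phase geometries are kept, and the energy in such a model is computed on them as they are; the level is B3LYP-D3(BJ)/def2-SVP throughout, and the kind of energy is electronic. This step's barrier stands at 27.0 kcal/mol in a conductor-like polarizable continuum model of acetonitrile and at 27.1 kcal/mol in the SMD (solvation model based on density) continuum model of acetonitrile: the change of model shifts the barrier by +0.1 kcal/mol. Taking the 318 counted steps of the class together, the same change of model shifts the barrier by +0.3 kcal/mol in the median, and by +0.1 kcal/mol to +0.5 kcal/mol in eight of ten; this step is one of the counted; it lies at the lower edge of that span. When a further step of the class is taken up, the barrier in the SMD model of acetonitrile is estimated as the one in the conductor-like model of acetonitrile plus 0.3 kcal/mol, in most cases within 0.2 kcal/mol, the farthest that the span runs from its median; no error of a continuum model is in that margin, only the spread of the shift; more than half of the median shift is margin here (0.2 kcal/mol of 0.3 kcal/mol): the direction carries to a further step, the size much less so. Carried out on this step, the rule gives 27.0 kcal/mol plus 0.3 kcal/mol, that is 27.3 kcal/mol, while the SMD model of acetonitrile gives 27.1 kcal/mol, and that leaves 0.2 kcal/mol, inside the margin; without the 0.3 kcal/mol of the rule the gap is 0.1 kcal/mol, the smaller of the two: here the 0.3 kcal/mol takes the estimate further off.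

How often such an estimate holds was counted on some computed cases of the class; for further cases it may hold less often.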